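`COc1ccc([N:1]2[CH2:8][C:6]2(C#N)C#N)cc1`

Each molecule is a three-membered ring of N1, C6 and C8. C6 carries two cyano groups, C8 is a methylene, and N1 carries an aryl group. In one member that group is 4-methoxyphenyl, `COc1ccc([N:1]2[CH2:8][C:6]2(C#N)C#N)cc1`; in the other it is 4-pyridyl, `N#C[C:6]1(C#N)[CH2:8][N:1]1c1ccncc1`. On opening, C6-C8 breaks and N1-C8 gains double-bond character. The drawn products, `[CH2:8]=[N+:1](c1ccc(OC)cc1)[C-:6](C#N)C#N` and `[CH2:8]=[N+:1](c1ccncc1)[C-:6](C#N)C#N`, have a formal positive charge on N1 and a formal negative charge on C6. The change sits on N1, a reacting atom. Within each aryl ring, the methoxy group and the ring nitrogen stand para to N1.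

What should such a group do to the opening? The forecaster reasoned that the aryl group's effect on a positively charged, doubly bonded N1 would decide the matter. A 4-methoxyphenyl ring should push density through to that nitrogen and lower the transition state relative to the closed ring. A 4-pyridyl ring should pull density out of N1, the wrong direction for building positive charge there. The forecaster reasoned that the lone pair on N1 would also donate into the pyridine ring in the closed form, and that this stabilization would be lost on opening. The forecaster expected the 4-methoxyphenyl member to have the lower barrier, and it guessed a size for the gap.

The level is ωB97M-V/def2-TZVP//B3LYP-D3(BJ)/def2-SVP in the gas phase and the energies are given in electronic energy, unless something else is named; a barrier is counted from the reactant at its lowest located minimum. On the direction of the effect, the blind forecast that the 4-methoxyphenyl member would have the lower barrier holds: the barrier in electronic energy above the reactant at its lowest located minimum at ωB97M-V/def2-TZVP//B3LYP-D3(BJ)/def2-SVP in the gas phase for the 4-methoxyphenyl member, 31.7 kcal/mol, is lower than that for the 4-pyridyl member, 33.5 kcal/mol. The blind forecast of 4.0 kcal/mol for the gap by which the 4-methoxyphenyl member would lie below the other, both barriers taken in electronic energy above the reactant at its lowest located minimum at ωB97M-V/def2-TZVP//B3LYP-D3(BJ)/def2-SVP in the gas phase, came out 2.2 kcal/mol too large.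

Stated from one member to the other, the barrier in electronic energy above the reactant at its lowest located minimum at ωB97M-V/def2-TZVP//B3LYP-D3(BJ)/def2-SVP in the gas phase of the 4-methoxyphenyl member lies 1.8 kcal/mol below that of the 4-pyridyl member.

Now the transition states, and the bond that breaks. Bond orders are Wiberg bond orders in the IAO basis, at B3LYP-D3(BJ)/def2-SVP. How far has C6-C8 come in each member? The share of its change in bond order that C6-C8 has made at the transition state of the 4-pyridyl member, 59%, and that at the transition state of the 4-methoxyphenyl member, 57%, are about the same. Along the path as a whole, the transition state is central in both members.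

Where does the step end, once the ring has opened? The reaction energy in electronic energy between the separate, relaxed molecules of the two sides at ωB97M-V/def2-TZVP//B3LYP-D3(BJ)/def2-SVP in the gas phase for the 4-methoxyphenyl member, 5.1 kcal/mol, is lower than that for the 4-pyridyl member, 9.1 kcal/mol.

And the same two barriers at the level of the geometry optimisation? The barrier in electronic energy above the reactant at its lowest located minimum at B3LYP-D3(BJ)/def2-SVP in the gas phase for the 4-methoxyphenyl member, 23.8 kcal/mol, is lower than that for the 4-pyridyl member, 25.2 kcal/mol.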